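The moving part in each structure is a single bond from a chlorinated benzene ring to a five-membered aromatic ring. The step, each time, is the passage of two joined aromatic rings through a common plane. Molecule A, `c1(c(c[cH:5][c:7](-[c:3]2[c:4](C3C(C(OCC)=O)=C(NC(=[C:6]3C(=O)OCC)C)C)n3ccsc3[n:8]2)[c:9]1[Cl:2])Cl)Cl`, has the bond C3-C7, with the five-membered ring fused to a thiazole ring and C4 attached to a dihydropyridine ring that carries ester groups. The energies and coordinates stem from OrbMol v2, a neural network potential. Molecule B, `[n:11]1n(-c2ccc([N+]([O-])=O)cc2)c[c:13]([C@@H:17]2N=C(NC(N(C)C)=N2)N)[c:10]1-[c:14]1[cH:16]cc(c[c:15]1Cl)Cl`, has the bond C10-C14, which starts from a pyrazole ring; a nitrophenyl group sits on the nitrogen bonded to N11, and C13 is attached to a six-membered ring of alternating carbon and nitrogen atoms. Next to the axis of molecule A, C9 bears a chlorine, C5 bears a hydrogen, C4 bears a branched alkyl carbon and N8 is bare. Of the four atoms beside the axis of molecule B, C15 bears a chlorine, C16 bears a hydrogen, C13 bears a branched alkyl carbon and N11 is bare. The element at each of these places is the same in both drawings. The difference at the moving part lies behind the branched carbon: in molecule A its ring neighbours are carbons bearing ester groups, and in molecule B they are ring nitrogens.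

In the flat form of molecule A C4 lines up with C5, and N8 with C9. The measure is gas-phase electronic energy, from the first minimum. The crossing requires a 14.6 kcal/mol barrier for molecule A. Each barrier comes from one starting conformer only. The twist of one ring against the other of molecule A reads 2° at the top of the barrier, against about 90° in the starting form and about 90° in the final form. The dihedral angle C4-C3-C7-C9 of molecule A measures -177° at the top of the barrier. Atom H5 sits on C5, and C6 is a dihydropyridine carbon carrying an ester group, one bond from the ring carbon attached to C4. Where C4 of molecule A passes C5, C6···H5 closes to 2.38 Å at the top of the barrier. At the top of the barrier, where N8 of molecule A meets C9, N8···Cl2 is down to 2.85 Å. The angle C3-C7-C9 of molecule A reads 126° at the top of the barrier, against 121° in the starting form and 121° in the final form. C3-C7 of molecule A stays at 1.48 Å throughout. End minus start of molecule A comes to 0.1 kcal/mol, and the two count as level.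

The second structure follows the same kind of path. Going through the plane brings C13 of molecule B past C16 and N11 past C15. The passage here takes a climb of 5.8 kcal/mol to the saddle point for molecule B. The twist of one ring against the other of molecule B reads 1° at the top of the barrier, against about 75° in the starting form and about 55° in the final form. Here H16 sits on C16, and H17 sits on the ring carbon attached to C13. Where C13 of molecule B passes C16, the nearest approach is H17···H16 at 2.02 Å. Counted from the start, the final form of molecule B is 1.5 kcal/mol higher. Each molecule has one located saddle point here, and others may exist. The end points in each case are the forms on either side of the plane, drawn alike. The potential was trained to match ωB97M-V in def2-TZVPD. Both climbs stand on that one scale. Molecule A has the higher barrier, 8.8 kcal/mol above that of molecule B. Molecule A has ester groups and a fused thiazole ring, and molecule B has a nitrophenyl group and a ring bearing amino groups. These molecules differ in more than the groups beside the axis.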